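Take the reaction as drawn and read off which groups sit at each reacting atom: `C/[N:4]=[C:2](\C1CCC1)[C:7](C)=[N+:8]=[N-:3]>>C[n:4]1[c:2](C2CCC2)[c:7](C)[n:8][n:3]1`. As drawn, from left to right, this step is a ring closure of an alpha-diazoimine to a 1,2,3-triazole.

Let's walk along the reactant from its imine end. What sits on N4? A methyl group, and N4 is double-bonded to C2. What sits on C2? A cyclobutyl group, a four-membered ring of carbons attached through one of its ring carbons. C2 is singly bonded to C7, and C7 carries a second methyl group. From C7 a double bond runs to N8, and another double bond runs from N8 to N3. That is the diazo group, with a formal positive charge on N8 and a formal negative charge on N3. N3 is the terminal atom of the chain and carries no substituent.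

Now you have an open chain of atoms, N4, C2, C7, N8 and N3, with a nitrogen at each end. Which bond has to form to close it? N4-N3 forms, joining the imine nitrogen to the terminal nitrogen of the diazo group. What happens along the chain between them? N4-C2 drops to a single bond, C2-C7 rises to a double bond, and C7-N8 drops to a single bond. One molecule goes in and one comes out, with the same atoms.

What is new in the product? You see a five-membered ring of three nitrogens and two carbons, and the drawing carries neither formal charge. N4 holds its methyl group and two ring bonds, C2 holds the cyclobutyl group, C7 holds its methyl group, and N3 and N8 bear ring bonds alone.

On geometries from B3LYP-D3(BJ)/def2-SVP throughout: electronic energies in the gas phase, with barriers from the reactant at its lowest located minimum. Between M06-2X/def2-TZVP and ωB97M-V/def2-TZVP this step's barrier moves by -2.2 kcal/mol: from 11.5 kcal/mol to 9.3 kcal/mol. Of its class 64 steps are computed alike: for them that move has a median of -2.4 kcal/mol, and eight of ten lie between -3.0 kcal/mol and -1.9 kcal/mol: this step lies inside that span. In eight of ten or more of these steps the class's median, added to the barrier at M06-2X/def2-TZVP, gave the barrier at ωB97M-V/def2-TZVP to within 0.6 kcal/mol: on a next step of the class computed alike allow for that much. This step's own sum, 9.1 kcal/mol, misses its barrier at ωB97M-V/def2-TZVP by 0.2 kcal/mol: within the allowance.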